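How high is the barrier when this iron complex hands a hydride to a ketone? Here is the step, with the ketone and the iron dihydride catalyst on the left of the reaction sign: `C[C@H](c1cccnc1)[C:4](c1ccccc1)=[O:5].[FeH2:7]<-1<-2(<-[C-]#[O+])<-[NH:1](CC[P:9]2(C(C)C)C(C)C)CC[P:2]1(C(C)C)C(C)C>>C[C@H](c1cccnc1)[C@H:4](c1ccccc1)[O-:5].[FeH+:7]<-1<-2(<-[C-]#[O+])<-[NH:1](CC[P:2]2(C(C)C)C(C)C)CC[P:9]1(C(C)C)C(C)C`. As drawn, the step is a hydride transfer from iron to a carbonyl carbon, which gives an ion pair. In the ketone, C4 carries O5, a phenyl ring and a carbon that bears a methyl group and a pyridyl ring. At the start Fe7 holds carbon monoxide and an amine pincer with two diisopropylphosphino arms. Fe7 also carries the hydrides H7a and H7b, and N1 carries H1, and each phosphorus arm runs back to N1 through a carbon chain. As the drawing has it, C4-H7b forms while Fe7-H7b breaks. At the start the two drawn molecules lie together as one complex. Behind both geometries and energies stands OrbMol v2 (a neural network potential). All three points were computed with paired spins, as a singlet.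

The forecaster saw the structures, the type of step, the method and a remark on the start, but no number. The forecaster read the neutral iron centre as strongly electron-rich, with hydrides, phosphine arms and an amine giving density and only the carbon monoxide pulling it back. H7b seemed very hydridic, as a strong donor opposite it weakened its hold on iron. It reasoned that the amine hydrogen H1 could grip O5 during the approach, activating the carbonyl and stabilising the growing alkoxide, and it judged that this pointed to an outer-sphere path with a low barrier. Against this the forecaster weighed the cost of separating charge in the gas phase, though it judged that the tight pair and the strong hydrogen bond recovered much of it, and it reasoned that the branched ketone lost conjugation with its phenyl ring while the isopropyl groups crowded the approach. The forecaster expected the product, a five-coordinate cation with a tight alkoxide partner, to lie modestly uphill, as the new carbon-hydrogen bond and the electrostatic attraction nearly offset the lost iron-hydride bond and the vacant site. It reasoned that a mildly uphill step put the saddle slightly early to central, with C4-H7b still long and Fe7-H7b only somewhat stretched, though this inference was mistaken, as by Hammond's postulate an uphill step favours a later saddle.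

Now for the calculation. OrbMol v2 was fitted to ωB97M-V/def2-TZVPD; a small network taught at that level on like steps corrected its electronic energies. Zero-point energy is missing from the electronic energies, while a hydrogen moves in this step. Barriers count from the starting form, in gas-phase electronic energy. This step has a 9.5 kcal/mol barrier. The barrier is counted from a single conformer and arrangement of the partners, and a lower one may exist. The step ends 4.7 kcal/mol above its start. The second minimum carries a barrier of 4.8 kcal/mol for the way back. The guess for the barrier, 11.0 kcal/mol, lay 1.5 kcal/mol too high. The guess for end minus start, 4.0 kcal/mol, was 0.7 kcal/mol too low.

Turn next to the geometry. C4-H7b is 1.62 Å at the transition state, and Fe7-H7b reads 1.68 Å at the transition state. The guess of 1.62 Å for C4-H7b at the saddle point met the computed value, and for Fe7-H7b at the saddle point the guess, 1.68 Å, equals what was computed. O5···H1 comes to 1.90 Å in the transition state, and at the transition state N1-H1 comes to 1.03 Å. O5-C4 is 1.25 Å in the transition structure. Fe7-N1 measures 2.05 Å at the transition state, and at the saddle point Fe7-H7a comes to 1.54 Å. At the saddle point Fe7-P2 reads 2.25 Å, and Fe7-P9 stands at 2.20 Å in the transition state. Bond lengths at the start and the end are left out, as too few were checked. The step ends at an ion pair, in which O5 is held by H1 on N1, and at the end H7b still bridges to Fe7, though the drawing shows no bond. The remaining steps of the cycle were not calculated.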